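The fluoro member: `C[C:3]1(C)[O:5][CH:8]=[C:6]1F>>C[C:3](C)=[C:6](F)[CH:8]=[O:5]`

The methoxy member: `CO[C:6]1=[CH:8][O:5][C:3]1(C)C>>CO[C:6]([CH:8]=[O:5])=[C:3](C)C`

Each of the two reactions drawn here, read from left to right, is a four-electron ring opening of a 2H-oxete.

A single group separates the two structures: the fluoro member has a fluorine atom on C6, and the methoxy member has a methoxy group, attached through its oxygen, on that same atom. The rest is common to both reactants: a four-membered ring of C3, O5, C8 and C6, with two methyl groups on C3, one hydrogen on C8 and a double bond between C8 and C6. In both reactions O5-C3 breaks and the ring opens. In the same step O5-C8 rises to a double bond, C6-C3 rises to a double bond, and C8-C6 drops to a single bond. The changed group stays bonded to C6, the ring neighbour of C3, which is one end of the breaking bond. Each product is an open-chain unsaturated aldehyde: C8 and O5 make up the aldehyde group, and C6, bearing the fluorine atom or the methoxy group, is doubly bonded to C3.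

The numbers compared are electronic energies in the gas phase; gaps of 1.0 kcal/mol or less are left uncalled; each structure is the one optimised at B3LYP-D3(BJ)/def2-SVP, whatever the level of its energy; either member's barrier starts from the reactant at its lowest located minimum. At M06-2X/def2-TZVP one finds a barrier of 32.2 kcal/mol for the fluoro member and of 34.2 kcal/mol for the methoxy member; the fluoro member's is the lower by 2.0 kcal/mol. At ωB97M-V/def2-TZVP the barrier is 29.6 kcal/mol for the fluoro member and 31.7 kcal/mol for the methoxy member, a gap of 2.1 kcal/mol with the fluoro member as the lower. Between M06-2X/def2-TZVP and ωB97M-V/def2-TZVP the two barriers move by -2.6 kcal/mol (the fluoro member) and -2.5 kcal/mol (the methoxy member); with its sign, as the methoxy member's barrier less the fluoro member's, the gap reads +2.0 kcal/mol and then +2.1 kcal/mol: a move of 0.1 kcal/mol. Over 368 counted pairs, made of 264 reactions of this class, by size, the median move is 2.6 kcal/mol for a barrier and 0.2 kcal/mol for a gap, and eight gaps of ten move by 0.4 kcal/mol or less; of the 296 pairs whose gap is called at M06-2X/def2-TZVP, the order is kept at ωB97M-V/def2-TZVP by 288, turned round by none and too close to call for 8; this pair is one of those counted. As for a further pair of this class, the gap at M06-2X/def2-TZVP carries over to ωB97M-V/def2-TZVP as it is, within 0.4 kcal/mol in eight cases of ten; a single barrier is another matter: its median move, 2.6 kcal/mol, is at least twice the gap's, 0.2 kcal/mol; these numbers are on the change of level alone, not on how true either level is. This pair's own move of the gap, 0.1 kcal/mol, lies within the 0.4 kcal/mol of eight in ten; and the order stands: the lower barrier is the fluoro member's at M06-2X/def2-TZVP and at ωB97M-V/def2-TZVP.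

How often such an estimate holds was counted on some computed cases of the class; for further cases it may hold less often.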